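`CO[c:9]1nc[cH:3][n:2][n:7]1.CC(=O)OCC[C:1]#[CH:4]`

Two bonds have to form, C9-C4 and C3-C1, and two have to break, C9-N7 and N2-C3, in `CO[c:9]1nc[cH:3][n:2][n:7]1.CC(=O)OCC[C:1]#[CH:4]>>CO[c:9]1nc[cH:3][c:1](CCOC(C)=O)[cH:4]1.[N:2]#[N:7]`. C9 carries the methoxy group and belongs to a six-membered ring with three nitrogen atoms. In the alkyne, C4 bears a hydrogen and C1 bears the side chain with the ester group. N2 and N7 leave the ring as `N#N`, and the two alkyne carbons take their place in a new six-membered ring with one nitrogen atom.

The step drawn here, read from left to right, is a Diels-Alder reaction of a triazine or pyridazine with an alkyne in which dinitrogen leaves in the same kinetic step. From the saddle point the path followed at this level leads down to the aromatic ring and dinitrogen and passes the bicyclic adduct's geometry without stopping at a minimum.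

How high is the barrier of this step? Which kind of energy does a given number belong to, and from which starting point is it counted? How far does the number move when either of these changes?

Unless something else is named, an energy here is an electronic energy at ωB97M-V/def2-TZVP on geometries from B3LYP-D3(BJ)/def2-SVP in the gas phase and a barrier is counted from the separated molecules. The bare electronic energy comes first, and the saddle point has a barrier of 26.0 kcal/mol in electronic energy above the separated molecules at ωB97M-V/def2-TZVP//B3LYP-D3(BJ)/def2-SVP in the gas phase. With zero-point energy the saddle point has a barrier of 26.5 kcal/mol in electronic energy with zero-point energy above the separated molecules at ωB97M-V/def2-TZVP//B3LYP-D3(BJ)/def2-SVP in the gas phase. Enthalpy is the next kind, at a barrier of 25.9 kcal/mol in enthalpy above the separated molecules at ωB97M-V/def2-TZVP//B3LYP-D3(BJ)/def2-SVP in the gas phase. Free energy comes next, with a barrier of 40.0 kcal/mol in free energy (harmonic, 1 atm) above the separated molecules at ωB97M-V/def2-TZVP//B3LYP-D3(BJ)/def2-SVP in the gas phase. The treatment of the low modes brings a barrier of 40.9 kcal/mol in free energy (low modes after Grimme, 1 atm) above the separated molecules at ωB97M-V/def2-TZVP//B3LYP-D3(BJ)/def2-SVP in the gas phase.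

The standard state of a free energy says at what pressure or concentration each species is counted, and for dissolved molecules the convention is a fixed molar concentration instead of a fixed gas pressure. The molar standard state brings a barrier of 38.1 kcal/mol in free energy (harmonic, 1 M) above the separated molecules at ωB97M-V/def2-TZVP//B3LYP-D3(BJ)/def2-SVP in the gas phase. With the low modes treated after Grimme it brings a barrier of 39.0 kcal/mol in free energy (low modes after Grimme, 1 M) above the separated molecules at ωB97M-V/def2-TZVP//B3LYP-D3(BJ)/def2-SVP in the gas phase.

All of these count from the separated molecules. What happens when the count starts at the complex that the two partners form? The same saddle point then has a barrier of 32.8 kcal/mol in electronic energy above the complex of the two partners at ωB97M-V/def2-TZVP//B3LYP-D3(BJ)/def2-SVP in the gas phase. In free energy that start gives a barrier of 34.0 kcal/mol in free energy (low modes after Grimme, 1 atm) above the complex of the two partners at ωB97M-V/def2-TZVP//B3LYP-D3(BJ)/def2-SVP in the gas phase. The gap between the two starting points is a question of its own. Counted from the complex of the two partners the barrier in electronic energy at B3LYP-D3(BJ)/def2-SVP in the gas phase is 10.4 kcal/mol higher than counted from the separated molecules. The depth of the complex is no sharp number here: in a double-zeta basis close partners borrow each other's basis functions, and that lowers both the complex and the transition state by a few kcal/mol against the separated molecules.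

Where does the step lead? The path has a reaction energy that comes to -87.8 kcal/mol in electronic energy between the minima at the two ends of the path at B3LYP-D3(BJ)/def2-SVP in the gas phase. The step has a reaction energy that comes to -92.1 kcal/mol in electronic energy between the minima at the two ends of the path at ωB97M-V/def2-TZVP//B3LYP-D3(BJ)/def2-SVP in the gas phase.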